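`CC(C)(C)[C+]([CH:7]=[CH2:3])[CH:5]=[CH2:2]>>CC(C)(C)C1=[CH:5][CH2:2][CH2:3][CH+:7]1`

`c1ccc([C+]([CH:7]=[CH2:3])[CH:5]=[CH2:2])cc1>>c1ccc(C2=[CH:5][CH2:2][CH2:3][CH+:7]2)cc1`

Each of the two reactions drawn here, read from left to right, is a 4 pi electrocyclic ring closure of a pentadienyl cation.

The tert-butyl member carries a tert-butyl group where the phenyl member carries a phenyl group, and that is the single change between the two structures. In both, the group stands on the central carbon of a five-carbon chain; this carbon has no label and bears the formal positive charge as drawn. It is joined to two vinyl arms: C7 with its methylene end C3, and C5 with its methylene end C2. Each arm is drawn with a double bond, C3-C7 on one side and C5-C2 on the other. In the same step, in both members, the new bond C3-C2 forms between the two methylene ends, and a five-membered ring closes. No bond is drawn as breaking. C3-C7 drops to a single bond, as does C5-C2. The group stands on neither atom of the new bond, nor on a neighbour of one: its carbon lies one atom away from C2 through C5, and one atom away from C3 through C7. Each product is a five-membered ring cation, with a double bond between C5 and the group-bearing carbon, the formal positive charge on C7, and methylene carbons at C2 and C3.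

The two barriers have the same kind of zero: the reactant at its lowest located minimum; the kind of energy and the level stay the same throughout: electronic energy, at B3LYP-D3(BJ)/def2-SVP; the energies in both media rest on the geometries optimised in the gas phase; no lower barrier is named where the two lie within 1.0 kcal/mol. The barriers in the gas phase are 7.8 kcal/mol for the tert-butyl member and 13.9 kcal/mol for the phenyl member: the two lie 6.1 kcal/mol apart, and the tert-butyl member has the lower barrier. In a conductor-like polarizable continuum model of toluene the calculation gives 6.6 kcal/mol for the tert-butyl member and 11.7 kcal/mol for the phenyl member; the tert-butyl member's is the lower by 5.1 kcal/mol. With the change of medium the tert-butyl member's barrier moves by -1.2 kcal/mol and the phenyl member's by -2.2 kcal/mol: the gap (the phenyl member's barrier less the tert-butyl member's) goes from +6.1 kcal/mol to +5.1 kcal/mol and so moves by 1.0 kcal/mol. Over 45 counted pairs, made of 32 reactions of this class, the sizes of the moves have these medians: 1.4 kcal/mol for a barrier, 0.6 kcal/mol for a gap; for eight of ten gaps the move is 1.0 kcal/mol or less; where the gap is called in the gas phase, in 40 pairs, the order holds in the conductor-like model of toluene in 38, turns in none and is too close to call in 2; this pair is one of those counted. With a further pair of the class in view, the gap in the conductor-like model of toluene is usually found within 1.0 kcal/mol of the gap in the gas phase; a single barrier is another matter: its median move, 1.4 kcal/mol, is at least twice the gap's, 0.6 kcal/mol; none of these numbers says how accurate the continuum model is. The gap of this pair moves by 1.0 kcal/mol, which lies within the 1.0 kcal/mol that covers eight cases of ten; the tert-butyl member has the lower barrier in the gas phase and in the conductor-like model of toluene alike: the order holds.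

How often such an estimate holds was counted on some computed cases of the class; for further cases it may hold less often.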